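I start with the ring of atoms in which the bonds change, and I read it from the reaction as drawn: `CC(=O)O[C:5]([CH:4]=[CH2:2])=[CH2:1].COC(=O)C[CH:8]=[O:6]>>COC(=O)C[C@@H:8]1[CH2:2][CH:4]=[C:5](OC(C)=O)[CH2:1][O:6]1`. At the saddle point that ring has six atoms: C1, C5, C4, C2, C8 and O6.

As drawn, from left to right, this step is a hetero-Diels-Alder reaction of a diene with a heterodienophile.

Now the atoms, one at a time. The diene runs C1, C5, C4, C2, with the acetate oxygen on C5. The heterodienophile is the carbonyl group C8-O6, and C8 carries the chain with the methyl ester. Two bonds form: C2-C8 and C1-O6. C2-C4 drops to a single bond. C5-C1 drops to a single bond. C8-O6 drops to a single bond. C4-C5 rises to a double bond. The transition state is endo.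

I fix the structures next. The saddle point and the minima on both sides were optimised at B3LYP-D3(BJ)/def2-SVP. Every other level is a single point on those structures. Two questions stay open. How high is the barrier at each level? How far does the number differ from level to level?

Energies are given in electronic energy at B3LYP-D3(BJ)/def2-SVP in the gas phase and a barrier is counted from the separated molecules, unless something else is named.

I begin at the geometry's own level, where the calculation finds a barrier of 17.3 kcal/mol at B3LYP-D3(BJ)/def2-SVP in the gas phase, in electronic energy, above the separated molecules. Now I change the basis set alone, and I get a barrier of 21.7 kcal/mol at B3LYP-D3(BJ)/def2-TZVP//B3LYP-D3(BJ)/def2-SVP in the gas phase, in electronic energy, above the separated molecules. I move to the next name on my list, which brings a barrier of 15.5 kcal/mol at PBE0-D3(BJ)/def2-SVP//B3LYP-D3(BJ)/def2-SVP in the gas phase, in electronic energy, above the separated molecules. The last level has its own functional and basis set, and there I find a barrier of 24.9 kcal/mol at ωB97X-D/def2-TZVP//B3LYP-D3(BJ)/def2-SVP in the gas phase, in electronic energy, above the separated molecules.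

The two sides of the step come next, in the same order of levels. I start with a -29.5 kcal/mol reaction energy at B3LYP-D3(BJ)/def2-SVP in the gas phase, in electronic energy, between the separate, relaxed molecules of the two sides. The next level has a -22.2 kcal/mol reaction energy at B3LYP-D3(BJ)/def2-TZVP//B3LYP-D3(BJ)/def2-SVP in the gas phase, in electronic energy, between the separate, relaxed molecules of the two sides. Then I read a -37.7 kcal/mol reaction energy at PBE0-D3(BJ)/def2-SVP//B3LYP-D3(BJ)/def2-SVP in the gas phase, in electronic energy, between the separate, relaxed molecules of the two sides. I close this list with a -28.6 kcal/mol reaction energy at ωB97X-D/def2-TZVP//B3LYP-D3(BJ)/def2-SVP in the gas phase, in electronic energy, between the separate, relaxed molecules of the two sides.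

Now I go back to the barrier and take the shifts, one level at a time. Set against B3LYP-D3(BJ)/def2-SVP, B3LYP-D3(BJ)/def2-TZVP//B3LYP-D3(BJ)/def2-SVP raises the barrier, counted from the separated molecules, by 4.4 kcal/mol; both barriers are in electronic energy in the gas phase. I take the next level. Set against B3LYP-D3(BJ)/def2-SVP, PBE0-D3(BJ)/def2-SVP//B3LYP-D3(BJ)/def2-SVP lowers the barrier, counted from the separated molecules, by 1.8 kcal/mol; both barriers are in electronic energy in the gas phase. One level is left. Set against B3LYP-D3(BJ)/def2-SVP, ωB97X-D/def2-TZVP//B3LYP-D3(BJ)/def2-SVP raises the barrier, counted from the separated molecules, by 7.6 kcal/mol; both barriers are in electronic energy in the gas phase.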